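What the forecaster could see: the drawn structures, which bonds change, the level, the medium and the question asked. What it could not see: any number from the calculation. So start where it started, with the step as drawn: `C/[N:2]=[N+:9](\C)[N-:7]C(=O)C(F)(F)F.FC[C:5]#[CH:1]>>C[N:2]1[N:9](C)[N:7](C(=O)C(F)(F)F)[CH:1]=[C:5]1CF`.

As drawn, from left to right, this step is a 1,3-dipolar cycloaddition of an azimine to an alkyne.

Partner A is `C/[N:2]=[N+:9](\C)[N-:7]C(=O)C(F)(F)F`, which bears N2, N7 and N9, and partner B is `[CH:1]#[C:5]CF`, which bears C1 and C5.

Reading the drawing: N2, N9 and N7 stand in a row. N2 carries a methyl group, N9 carries a methyl group and the formal positive charge, and N7 carries the formal negative charge and the trifluoroacetyl group. On the other molecule, C1 is the terminal carbon with its hydrogen, and C5 carries the fluoromethyl group. Two bonds form, N2-C5 and N7-C1, and they close a ring of five atoms in the product: N2, N9, N7, C1 and C5. N2-N9 drops to a single bond, and the triple bond C5-C1 ends up as a double bond.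

The forecaster reasoned that the trifluoroacetyl group would draw the lone pair of N7 into its carbonyl. N7 should then be the less nucleophilic end, and N2 should be the more electron-rich one. The forecaster argued that the fluoromethyl group on C5 would do little to activate the triple bond. The forecaster pictured C1 as the open site and expected the two substituents to meet at the other contact. It expected N7-C1 to be the shorter partial bond at the transition state and N2-C5 the longer one.

For the barrier, the forecaster thought that azimines would be reactive dipoles with a high-lying occupied orbital, and it expected a modest electronic barrier. It reasoned that forming a ring from two separate molecules would add an entropy cost to the free energy. It reasoned that the reactive dipole and the unactivated alkyne would offset each other in the free-energy barrier. The forecaster concluded from its two partial bonds and a moderately exothermic closure that the transition state would be central.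

Now the geometry of the saddle point, beginning at the end with the two substituents. The optimised structure has an N2-C5 distance of 2.18 Å at the transition state. The forecast of 2.30 Å for N2-C5 was 0.12 Å too long, which counts as a hit.

Across the ring, at the terminal carbon, the calculation has an N7-C1 distance of 2.10 Å. The forecast of 2.15 Å for N7-C1 was 0.05 Å too long, which counts as a hit.

Side by side, N2-C5 at the transition state, 2.18 Å, is longer than N7-C1, 2.10 Å. For scale, the closed ring has an N2-C5 distance of 1.40 Å at the product end of the path and an N7-C1 distance of 1.42 Å.

Lengths alone leave open how far the electrons have moved, and that needs another measure. Bond orders are Wiberg bond orders in the IAO basis and charges are IAO charges, at B3LYP-D3(BJ)/def2-SVP. For the new contacts, the bond order of N2-C5 at the transition state, 0.33, and that of N7-C1, 0.33, are about the same. The bonds already present in the partners come in at N2-N9 with a bond order of 1.36 at the transition state, C5-C1 with a bond order of 2.45 and N9-N7 with a bond order of 1.22.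

How far have the two new bonds come? N2-C5 has made 30% of its change in bond order, and N7-C1 has made 32% of its change in bond order. The two forming bonds have made 31% of their change in bond order on average, and the structure has a synchronicity of 0.96 at the transition state. The blind forecast that the transition state would be central does not hold: the transition state is early. N7-C1 and N2-C5 are about equally far along at the transition state, and the path has a single stage.

Next, the frontier orbitals of the separate molecules. Partner A has the HOMO of partner A at -7.0 eV at B3LYP-D3(BJ)/def2-SVP and the LUMO of partner A at -2.3 eV at B3LYP-D3(BJ)/def2-SVP. Partner B has the HOMO of partner B at -7.8 eV at B3LYP-D3(BJ)/def2-SVP and the LUMO of partner B at 0.1 eV at B3LYP-D3(BJ)/def2-SVP. Across the pair, the gap from the HOMO of partner A to the LUMO of partner B at B3LYP-D3(BJ)/def2-SVP, 7.1 eV, is larger than the gap from the HOMO of partner B to the LUMO of partner A at B3LYP-D3(BJ)/def2-SVP, 5.5 eV.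

Now the height of the climb. Barriers are counted from the separated molecules; unless something else is named they are given in free energy (low modes after Grimme, 1 M), in the gas phase, at ωB97M-V/def2-TZVP//B3LYP-D3(BJ)/def2-SVP.

Start with the climb taken apart by partner. The electronic distortion energy of partner A at B3LYP-D3(BJ)/def2-SVP in the gas phase, 11.2 kcal/mol, and that of partner B, 10.9 kcal/mol, are about the same. The 11.2 kcal/mol of electronic energy to distort partner A, the 10.9 kcal/mol of electronic energy to distort partner B and the electronic interaction energy of -18.4 kcal/mol between them add up to the barrier of 3.7 kcal/mol in electronic energy above the separated molecules at B3LYP-D3(BJ)/def2-SVP in the gas phase.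

A continuum medium is a separate question. Going from the gas phase to the SMD (solvation model based on density) continuum model of toluene at B3LYP-D3(BJ)/def2-SVP, in electronic energy, raises the barrier, counted from the separated molecules, by 1.7 kcal/mol. For the polar medium, going from the gas phase to the SMD (solvation model based on density) continuum model of acetonitrile at B3LYP-D3(BJ)/def2-SVP, in electronic energy, raises the barrier, counted from the separated molecules, by 6.0 kcal/mol.

The overall step, from one side of the arrow to the other, has a reaction energy in free energy (low modes after Grimme, 1 M) between the separate, relaxed molecules of the two sides at ωB97M-V/def2-TZVP//B3LYP-D3(BJ)/def2-SVP in the gas phase that comes to -46.1 kcal/mol.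

Last comes the barrier itself, across the functionals. Keeping the structures of the saddle point and of the minima on both sides as B3LYP-D3(BJ)/def2-SVP gave them, the barrier in free energy (low modes after Grimme, 1 M) above the separated molecules in the gas phase is 16.6 kcal/mol at B3LYP-D3(BJ)/def2-SVP, 24.5 kcal/mol at B3LYP/6-31G(d), 16.0 kcal/mol at B3LYP-D3(BJ)/6-31G(d), 25.0 kcal/mol at M06-2X/def2-TZVP and 23.6 kcal/mol at ωB97M-V/def2-TZVP. The blind forecast of 25.0 kcal/mol for the barrier in free energy (low modes after Grimme, 1 M) above the separated molecules at ωB97M-V/def2-TZVP//B3LYP-D3(BJ)/def2-SVP in the gas phase was 1.4 kcal/mol too high, which counts as a hit.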